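`CN(C)C(=O)c1ccc([C:7]2=[CH:1][C:5](=[O:3])[C:9](=[O:2])[O:8]2)cc1`

The reactant is built on a five-membered ring with one oxygen and four carbons. C9 stands between O8 and C5 and carries O2 as a carbonyl oxygen. C5 carries O3, and next to it stands C1 with its single hydrogen. C7 is double-bonded to C1, is bonded to O8, and bears a benzene ring with a dimethylamide group at the para position.

The reaction as drawn is `CN(C)C(=O)c1ccc([C:7]2=[CH:1][C:5](=[O:3])[C:9](=[O:2])[O:8]2)cc1>>CN(C)C(=O)c1ccc([C:7]([CH:1]=[C:5]=[O:3])=[O:8])cc1.[C-:9]#[O+:2]`.

The step drawn here, read from left to right, is a loss of carbon monoxide from a furan-2,3-dione to an alpha-oxoketene.

Which bonds change? O8-C9 and C9-C5 break, and C9 leaves with O2 as carbon monoxide. O8-C7 rises to a double bond, C5-C1 rises to a double bond, and C1-C7 drops to a single bond.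

What should this cost? The forecaster pictured the two breaking bonds loosening in a single transition state. It reasoned that stretching one alone would leave a high-energy species with no compensating gain. The forecaster concluded that the barrier should be set by that joint loosening. For the balance of the step, the forecaster expected little help from opening the ring. It reasoned that the new triple bond and the cumulated ketene should repay only part of the two broken bonds. The electronic energy should therefore end mildly above the start.

How high is the climb? Unless something else is named, an energy here is an electronic energy at ωB97M-V/def2-TZVP on geometries from B3LYP-D3(BJ)/def2-SVP in the gas phase, and a barrier is counted from the reactant at its lowest located minimum. The calculation finds a barrier of 28.0 kcal/mol in electronic energy above the reactant at its lowest located minimum at ωB97M-V/def2-TZVP//B3LYP-D3(BJ)/def2-SVP in the gas phase.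

The blind forecast of 32.0 kcal/mol for the barrier in electronic energy above the reactant at its lowest located minimum at ωB97M-V/def2-TZVP//B3LYP-D3(BJ)/def2-SVP in the gas phase lies 4.0 kcal/mol over the calculated value.

Where else can the count begin? The end of the path itself is a starting point of its own, and from there the calculation has a barrier of 28.0 kcal/mol in electronic energy above the minimum at the reactant end of the path at ωB97M-V/def2-TZVP//B3LYP-D3(BJ)/def2-SVP in the gas phase.

What do other levels make of the same geometries? The barrier in electronic energy above the reactant at its lowest located minimum in the gas phase, always with the saddle point and the minima on both sides as optimised at B3LYP-D3(BJ)/def2-SVP, comes to 28.4 kcal/mol at B3LYP-D3(BJ)/def2-SVP, 27.4 kcal/mol at B3LYP-D3(BJ)/6-31G(d), 29.3 kcal/mol at M06-2X/def2-TZVP, 29.3 kcal/mol at ωB97X-D/6-311+G(d,p) and 28.0 kcal/mol at ωB97M-V/def2-TZVP.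

Two of these deserve a direct check against the level of the geometries. In electronic energy in the gas phase, the change from B3LYP-D3(BJ)/def2-SVP to M06-2X/def2-TZVP//B3LYP-D3(BJ)/def2-SVP moves the barrier, counted from the reactant at its lowest located minimum, by 0.9 kcal/mol, which counts as about the same. In electronic energy in the gas phase, the change from B3LYP-D3(BJ)/def2-SVP to ωB97X-D/6-311+G(d,p)//B3LYP-D3(BJ)/def2-SVP moves the barrier, counted from the reactant at its lowest located minimum, by 0.9 kcal/mol, which counts as about the same.

Two solvents come last, each under two continuum models. Going from the gas phase to a conductor-like polarizable continuum model of toluene at B3LYP-D3(BJ)/def2-SVP, in electronic energy, raises the barrier, counted from the reactant at its lowest located minimum, by 1.8 kcal/mol, and going from the gas phase to the SMD (solvation model based on density) continuum model of toluene at B3LYP-D3(BJ)/def2-SVP, in electronic energy, raises the barrier, counted from the reactant at its lowest located minimum, by 3.0 kcal/mol. For the other solvent, going from the gas phase to a conductor-like polarizable continuum model of acetonitrile at B3LYP-D3(BJ)/def2-SVP, in electronic energy, raises the barrier, counted from the reactant at its lowest located minimum, by 3.4 kcal/mol, and going from the gas phase to the SMD (solvation model based on density) continuum model of acetonitrile at B3LYP-D3(BJ)/def2-SVP, in electronic energy, raises the barrier, counted from the reactant at its lowest located minimum, by 4.7 kcal/mol.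

Where does the step lead?

The path ends with a reaction energy in electronic energy between the minima at the two ends of the path at ωB97M-V/def2-TZVP//B3LYP-D3(BJ)/def2-SVP in the gas phase that comes to 12.2 kcal/mol.

The same path also shows a reaction energy in electronic energy between the minima at the two ends of the path at B3LYP-D3(BJ)/def2-SVP in the gas phase that comes to 19.1 kcal/mol.

The step also has a reaction energy in electronic energy between the separate, relaxed molecules of the two sides at ωB97M-V/def2-TZVP//B3LYP-D3(BJ)/def2-SVP in the gas phase that comes to 14.1 kcal/mol.

The blind forecast of 8.0 kcal/mol for the reaction energy in electronic energy between the separate, relaxed molecules of the two sides at ωB97M-V/def2-TZVP//B3LYP-D3(BJ)/def2-SVP in the gas phase lies 6.1 kcal/mol under the calculated value.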